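Here is what we have on the board: `c1(cc(c(N(C(c2cccc(c2)OC)=O)C[CH:6]=[CH2:8])[c:4]c1)O)Oc1ccc(O)cc1>>c1c(O)ccc(c1)Oc1c[c:4]2[CH2:8][CH:6]CN(C(c3cc(ccc3)OC)=O)c2c(O)c1`. In the reactant, C4 is the aryl carbon that bears the radical. Its ring neighbour carries the amide nitrogen, and the hydroxyl group sits on the other side of that nitrogen-bearing carbon. The nitrogen also carries the methoxybenzoyl group and the allyl group, with C6 as the inner alkene carbon and C8 as the methylene end. We need one new bond, so C8-C4 forms. C8-C6 falls to a single bond, and the product carries its radical on C6.

What happens here is a closure of a six-membered ring by an aryl radical on an allyl group.

From these structures the forecaster reasoned that an aryl radical is very reactive. It reasoned that a strong aryl-carbon sigma bond would form at the expense of a pi bond, so the intrinsic barrier should be small. The forecaster expected the main penalty to come from the tether through the amide nitrogen. That tether should make a good approach to the pi bond difficult. The barrier should therefore sit somewhat above that of an open intermolecular aryl addition. The forming bond should be long at an early transition state, and the ring constraint should compress it slightly.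

Now to the transition state and the forming bond: the computed structure shows C8-C4 measuring 2.32 Å at the saddle point, against a C8-C4 distance of 1.51 Å at the path's end. The blind forecast of 2.27 Å for C8-C4 in the transition structure lay 0.05 Å too short. The alkene bond comes next, with C8-C6 measuring 1.32 Å in the path's first minimum, a C8-C6 distance of 1.35 Å in the transition state and a C8-C6 distance of 1.49 Å in the path's last minimum.

How high does the barrier lie? Behind both energies and geometries stands a neural network potential, OrbMol v2. For the energies, values are gas-phase electronic energy, counted from the minimum on the reactant side. This step has a barrier of 6.6 kcal/mol. The blind forecast of 7.0 kcal/mol for the barrier ended up 0.4 kcal/mol too high. Where does the step end? For the whole step we have a reaction energy that comes to -38.6 kcal/mol between the path's two minima. A single starting conformer underlies the barrier. The potential mimics ωB97M-V in def2-TZVPD.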